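Student: In `C=C(C)/N=C/C`, where along the path does the hydrogen on the imine carbon pass over to the alkene end, and how high is the climb?

Let us begin with what the drawing shows. With labels the reactant is `C[C:2](/[N:4]=[CH:7]/C)=[CH2:3]`. C7 is the imine carbon; it carries a methyl group and the hydrogen H7, and it is doubly bonded to N4. N4 is singly bonded to C2, which carries a methyl group of its own and is doubly bonded to the terminal methylene carbon C3. In the product, `C[C:2](=[N+:4]=[C-:7]C)[CH3:3]`, the former H7 stands on C3. The C7-H7 bond breaks and the C3-H7 bond forms. C2-C3 drops to a single bond, and C2-N4 rises to a double bond. As drawn, the product bears a positive formal charge on N4 and a negative one on C7, while the reactant has no formal charges.

What would one expect from these structures alone? A forecaster who saw no number reasoned that the hydrogen must pass between two carbons that are not bonded to each other. It reasoned that the compact cyclic arrangement of H7, C7, N4, C2 and C3 forbids the linear alignment that a hydrogen transfer likes. The forecaster thought the charge-separated product should be much less stable than the neutral reactant, and the methyl groups were expected to help only slightly. From these two points the forecaster concluded that the barrier should exceed that of an ordinary hydrogen shift through a six-membered arrangement. Since it judged the step to be endothermic, the forecaster expected a late transition state. The forecaster pictured C7-H7 stretching and weakening before C3-H7 would become a genuine bond, so that the breaking bond would change before the forming one. It thought that the electrons would reorganise continuously with the hydrogen motion, so that the path should run in one stage.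

Now we walk the path from the reactant end. Two conventions are needed for that. For the energies, energies are given in electronic energy at B3LYP-D3(BJ)/def2-SVP in the gas phase, unless something else is named, and a barrier is counted from the minimum at the reactant end of the path. For the bonds, the bond orders are of Wiberg's kind, in the IAO basis and the charges are IAO charges.

Look at the two bonds to H7 near the start of the stretch: at 6% of the stretch of the path in which the bonds change the electronic energy at B3LYP-D3(BJ)/def2-SVP in the gas phase is 28.7 kcal/mol above the minimum at the reactant end of the path, with C3-H7 at 1.89 Å (bond order 0.08), C7-H7 at 1.13 Å (0.85).

The next thing to ask is where the top lies. The transition state lies at 37% of the stretch of the path in which the bonds change. On its position, the blind forecast that the transition state would be late does not hold: judged by how far the bond changes have come, the transition state is central.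

How high is that top? The path's own level yields a barrier of 54.5 kcal/mol in electronic energy above the minimum at the reactant end of the path at B3LYP-D3(BJ)/def2-SVP in the gas phase. On the same geometries the second level gives a barrier of 57.2 kcal/mol in electronic energy above the minimum at the reactant end of the path at ωB97M-V/def2-TZVP//B3LYP-D3(BJ)/def2-SVP in the gas phase. As to the height, the blind forecast of 48.0 kcal/mol for the barrier in electronic energy above the minimum at the reactant end of the path at B3LYP-D3(BJ)/def2-SVP in the gas phase came out 6.5 kcal/mol too low.

Do the two bonds to H7 change one by one? C7-H7 reaches half of its change at 33% of the stretch of the path in which the bonds change, and C3-H7 reaches half of its change at 34% of that stretch. The sequence: the blind forecast that C7-H7 would change before C3-H7 along the path does not hold: along the path C7-H7 and C3-H7 change together. The forecast that the path would run in one stage holds: along the path the bonds change in one stage.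

Finally, look at H7 and its two carbon partners near the product end of the stretch: at 96% of the stretch of the path in which the bonds change the electronic energy at B3LYP-D3(BJ)/def2-SVP in the gas phase is 40.2 kcal/mol above the minimum at the reactant end of the path, with C3-H7 at 1.12 Å (bond order 0.91), C7-H7 at 2.31 Å (0.05).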